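When `C#CC` meets `C[Si](C)(C)CSO`, which of the two alkyne carbons ends up bonded to sulfur?

The labelled structures show what can move. In `C[C:8]#[CH:6]` the triple bond joins C6 and C8; C6 carries a hydrogen at the end of the chain, and C8 carries the methyl group. In `C[Si](C)(C)C[S:5][OH:4]` the sulfur S5 holds the trimethylsilylmethyl group and O4, and O4 holds the hydrogen H4. Whichever way the pair reacts, O4-H4 breaks, H4 moves onto one alkyne carbon, S5 bonds to the other, and O4 stays on S5, with S5-O4 rising from a single to a double bond.

What are the two ways, then? One is `C[C:8]#[CH:6].C[Si](C)(C)C[S:5][OH:4]>>C[Si](C)(C)C[S@@:5](/[CH:6]=[CH:8]/C)=[O:4]`: C6-S5 forms and C8-H4 forms, and the sulfur ends up on the terminal carbon. The other is `C[C:8]#[CH:6].C[Si](C)(C)C[S:5][OH:4]>>C[Si](C)(C)C[S@:5]([C:8](C)=[CH2:6])=[O:4]`: C8-S5 forms and C6-H4 forms, and the sulfur ends up on the carbon that carries the methyl group. Each product holds a carbon-carbon double bond between the former alkyne carbons, with S5 attached to one of them. The two paths start from the same pair of molecules and break the same bond; they part over which carbon receives which atom. Three questions are open: how far the bonds have come at each transition state, how high each barrier stands, and what separates the two saddle points.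

How far have the bonds come? Throughout, by bond order is meant the Wiberg bond order in the IAO basis, at B3LYP-D3(BJ)/def2-SVP. Take the path that bonds S5 to C6. Its optimised structure has C8-H4 at 1.46 Å and C6-S5 at 2.34 Å and O4-H4 at 1.15 Å at the transition state of the sulfur at less substituted carbon path. Here C8-H4 has made 36% of its change in bond order, and C6-S5 has made 46% of its change in bond order.

The path that bonds S5 to C8 meets the same question. Its saddle point has C6-H4 at 1.44 Å and C8-S5 at 2.40 Å and O4-H4 at 1.16 Å at the transition state of the sulfur at more substituted carbon path. C6-H4 has made 38% of its change in bond order, and C8-S5 has made 43% of its change in bond order.

How high are the two barriers? Both saddle points go back to one pair of starting molecules, and a single reference serves for both. For all that comes now, unless something else is named, barriers are counted from the separated molecules and given in electronic energy, in the gas phase, at ωB97M-V/def2-TZVP//B3LYP-D3(BJ)/def2-SVP. In the calculation, from the sulfur at more substituted carbon path to the sulfur at less substituted carbon path the barrier in electronic energy above the separated molecules at ωB97M-V/def2-TZVP//B3LYP-D3(BJ)/def2-SVP in the gas phase goes up by 2.9 kcal/mol, from 12.9 kcal/mol to 15.8 kcal/mol.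

Which path comes out ahead? The sulfur at more substituted carbon path is favoured over the sulfur at less substituted carbon path, of the paths computed.

What sets the two transition states apart? The bond that both paths break is O4-H4, and it is the natural place to look. The two paths are about the same in the O4-H4 distance and the share of its change in bond order that O4-H4 has made, all at the transition state.

How does H4 stand between O4 and the carbon that receives it? On the path that bonds S5 to C8, the receiving carbon is C6. At the transition state of the sulfur at more substituted carbon path, O4-H4 and C6-H4 are about equally far along. On the other path, the receiving carbon is C8. O4-H4 and C8-H4 are about equally far along at the transition state of the sulfur at less substituted carbon path.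

Where along the paths do the saddle points lie? The transition state is early in both paths.

What of the two products, set against the starting molecules? The reaction energy in electronic energy between the separate, relaxed molecules of the two sides at ωB97M-V/def2-TZVP//B3LYP-D3(BJ)/def2-SVP in the gas phase on the sulfur at more substituted carbon path, -31.4 kcal/mol, and that on the sulfur at less substituted carbon path, -30.9 kcal/mol, are about the same.

One question remains: what do the barriers look like with the method that produced the geometries? The barrier in electronic energy above the separated molecules at B3LYP-D3(BJ)/def2-SVP in the gas phase on the sulfur at more substituted carbon path, 6.6 kcal/mol, is lower than that on the sulfur at less substituted carbon path, 9.6 kcal/mol.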